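`C/[N:5]=[N+:3](\C)[N-:9]C(=O)C(F)(F)F.FC(F)(F)[C:1]#[C:6]C(F)(F)F`

Question: which bonds have to be made and broken among N5, N3, N9, C1 and C6 in `C/[N:5]=[N+:3](\C)[N-:9]C(=O)C(F)(F)F.FC(F)(F)[C:1]#[C:6]C(F)(F)F>>C[N:5]1[N:3](C)[N:9](C(=O)C(F)(F)F)[C:6](C(F)(F)F)=[C:1]1C(F)(F)F`, and what does each molecule bring to the step?

As drawn, from left to right, this step is a 1,3-dipolar cycloaddition of an azimine to an alkyne.

N5-C1 and N9-C6 have to be made, and these two new bonds join the two molecules at both ends of the nitrogen chain. No bond has to break outright in the drawing: N5-N3 drops to a single bond, and C1-C6 drops to a double bond.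

The azimine is an open chain of three nitrogen atoms with N3 in the middle. N5 stands at one end, carries a methyl group and is double-bonded to N3. N3 carries the second methyl group and a formal positive charge. N9 stands at the other end, carries a formal negative charge and bears the trifluoroacetyl group. The alkyne is a chain of four carbon atoms: C1 and C6 are the two triply bonded carbons in its middle, and each carries one trifluoromethyl group.

The product is one neutral molecule with a ring of five atoms, in the order N5, N3, N9, C6, C1. The formal charges on N3 and N9 are gone, and each of the three ring nitrogen atoms is drawn with three single bonds. C1 and C6 each have a ring nitrogen as a new neighbour, N5 on C1 and N9 on C6.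

The geometries come from B3LYP-D3(BJ)/def2-SVP and stay the same at both levels; all energies are electronic energies in the gas phase; reaction energies are differences between the separate, relaxed molecules of the two sides. At B3LYP-D3(BJ)/def2-SVP this step's reaction energy is -68.9 kcal/mol; at B3LYP-D3(BJ)/def2-TZVP it is -54.8 kcal/mol; that is a shift of +14.1 kcal/mol. Within the class, over 413 counted steps, the median shift is +9.5 kcal/mol, with eight of ten between +7.8 kcal/mol and +11.4 kcal/mol; this step is among those counted and lies over that span. For a further step of this class, its reaction energy at B3LYP-D3(BJ)/def2-SVP plus 9.5 kcal/mol stands for the one at B3LYP-D3(BJ)/def2-TZVP; the margin is 1.9 kcal/mol, that span's farthest reach from its median; the margin is on the shift between the two levels alone, not on how accurate either level is. For this step the rule yields -68.9 kcal/mol plus 9.5 kcal/mol, that is -59.4 kcal/mol; the value computed at B3LYP-D3(BJ)/def2-TZVP is -54.8 kcal/mol; 4.6 kcal/mol apart, outside the margin.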